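The bonds to be made and broken can be read off the labelled drawing `C=[CH:6][CH:1](C(C)O[CH:8]=[O:5])[OH:9]>>C=[CH:6][CH:8](OC(C)[CH:1]=[O:9])[OH:5]`. Sorted by what happens to the bonds, this step stands with steps that start from one molecule, from two public data sets, recomputed alike, in which likewise a carbon-carbon bond forms, a hydrogen-oxygen bond forms, a carbon-carbon bond breaks, a hydrogen-oxygen bond breaks, a carbon-oxygen single bond becomes a double bond and a carbon-oxygen double bond becomes a single bond. The class takes in which changing bonds share an atom and leaves out all else in a structure; in size the members go up to 10 non-hydrogen atoms. C8-C6 and O5-H9 are the two bonds to make, C1-C6 and O9-H9 the two to break. The starting molecule is a formate ester of an unsaturated diol, with one free hydroxyl group. C1 carries one hydrogen, the hydroxyl oxygen O9 with its hydrogen H9, the vinyl group through C6, and the neighbouring carbon, which bears a methyl group and the ester oxygen. C6 is the inner carbon of the vinyl group, double-bonded to a terminal methylene. C8 is the formyl carbon of the ester, with one hydrogen, the carbonyl oxygen O5 and the ester oxygen. The vinyl group passes from C1 to C8, and H9 passes from O9 to O5. C1-O9 rises to a double bond and C8-O5 drops to a single bond. At the saddle point C1, C6, C8, O5, H9 and O9 form a ring of six atoms. The product is a hemiacetal with an aldehyde group: C8 now bears the vinyl group, a hydroxyl group on O5, its hydrogen and the ether oxygen, and C1 is an aldehyde carbon with O9 as its carbonyl oxygen. Both barriers are electronic energies in the gas phase, counted from the minimum at the reactant end of the path, on geometries from B3LYP-D3(BJ)/def2-SVP. +3.5 kcal/mol: by so much this step's barrier moves from B3LYP-D3(BJ)/def2-SVP, 62.2 kcal/mol, to ωB97M-V/def2-TZVP, 65.7 kcal/mol. Eight of ten of the 178 steps of its class computed alike show a move between +1.9 kcal/mol and +7.0 kcal/mol, with a median of +4.3 kcal/mol: this step lies inside that span. What carries over to a next step computed alike is the barrier at B3LYP-D3(BJ)/def2-SVP plus the class's median, with an allowance of 2.7 kcal/mol, as an estimate of the barrier at ωB97M-V/def2-TZVP: in the class itself that held for eight of ten or more of the steps. Taken as it is, this step's barrier at B3LYP-D3(BJ)/def2-SVP misses the one at ωB97M-V/def2-TZVP by 3.5 kcal/mol; adding the median gives 66.5 kcal/mol and leaves 0.8 kcal/mol: within the allowance. This step belongs to the 178 steps counted.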